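`COC(=O)[N-:6][N+:2](C)=[CH2:7].C[CH:8]=[CH2:9]`

A methoxycarbonyl group sits on N6 and a methyl group on N2 in the azomethine imine of `COC(=O)[N-:6][N+:2](C)=[CH2:7].C[CH:8]=[CH2:9]>>COC(=O)[N:6]1[N:2](C)[CH2:7][C@@H:8](C)[CH2:9]1`, and a methyl group sits on C8 of the alkene. The step drawn here, read from left to right, is a 1,3-dipolar cycloaddition of an azomethine imine to an alkene. The azomethine imine is drawn as a three-atom unit with a negative formal charge on N6, a positive formal charge on N2 and a double bond from N2 to C7, a methylene end. The alkene is propene, whose double bond links C8 to C9, its own methylene end. Two bonds form: C7-C8 joins the methylene end of the azomethine imine to the substituted alkene carbon, and N6-C9 joins the acylated nitrogen to the methylene end of the alkene. C7-N2 drops to a single bond, and C8-C9 drops to a single bond. The product `COC(=O)[N:6]1[CH2:9][C@H:8](C)[CH2:7][N:2]1C` carries no formal charges and contains a five-membered ring of N6, N2, C7, C8 and C9, in which the two nitrogens are neighbours. C8 is a stereocentre in the product as drawn. Every barrier here is an electronic energy at B3LYP-D3(BJ)/def2-SVP; the structures are the gas-phase ones throughout, and a solvent model is laid on them in single-point calculations; each barrier stands above the separated molecules. This step's barrier is 2.6 kcal/mol in the gas phase and 5.9 kcal/mol in a conductor-like polarizable continuum model of acetonitrile; the shift with the change of medium is +3.3 kcal/mol. Looking at all 221 counted steps of this class, the same change of medium shifts the barrier by +3.0 kcal/mol in the median, and by +1.4 kcal/mol to +5.1 kcal/mol in eight of ten; this step belongs to those counted and lies within that span. If a further step of this class is in question, add 3.0 kcal/mol to the value in the gas phase, and the result estimates that step's barrier in the conductor-like model of acetonitrile; that estimate has a margin of 2.1 kcal/mol, the farthest that the span runs from its median; such a margin leaves the continuum model's own error aside; with 2.1 kcal/mol of margin on 3.0 kcal/mol, eight cases of ten share the sign of the shift, while its size runs from +1.4 kcal/mol to +5.1 kcal/mol. This step's barrier by the rule is 2.6 kcal/mol plus 3.0 kcal/mol, which is 5.6 kcal/mol, beside 5.9 kcal/mol computed in the conductor-like model of acetonitrile, so that 0.3 kcal/mol lies between the two, inside the margin; the barrier in the gas phase, left as it is, lies 3.3 kcal/mol from the value computed in the conductor-like model of acetonitrile.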